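Start with the ring of five reacting atoms at the saddle point of this step, `COc1ccc([CH:4]=[N+:6]=[N-:8])cc1.FC(F)(F)OC[C:1]#[CH:2]>>COc1ccc([C@@H:4]2[N:6]=[N:8][CH:2]=[C:1]2COC(F)(F)F)cc1`: C4, N6, N8, C2 and C1. What does the left side bring? A chain of three atoms, C4, N6 and N8, with a formal plus charge on N6 and a formal minus charge on N8. C4 carries one hydrogen and a benzene ring with a methoxy group in the para position. And the partner? C1 and C2 are joined by a triple bond; C2 bears a hydrogen, and C1 bears a methylene group tied through oxygen to a trifluoromethyl group. Now read the right side. Two bonds form, C4-C1 and N8-C2. C4-N6 drops to a single bond, and C1-C2 drops to a double bond. The formal charges are gone from the product. As drawn, from left to right, this step is a 1,3-dipolar cycloaddition of a diazo compound to an alkyne.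

Where do the geometries come from? The saddle point and the minima on both sides were optimised at B3LYP-D3(BJ)/def2-SVP. ωB97M-V/def2-TZVP and ωB97X-D/def2-TZVP are single points on those geometries. What does going to each of these two levels do to the barrier? And what does the barrier come to at all three?

One convention first: unless something else is named, barriers are counted from the separated molecules and given in electronic energy, in the gas phase, at B3LYP-D3(BJ)/def2-SVP. Begin with ωB97M-V/def2-TZVP. Going from B3LYP-D3(BJ)/def2-SVP to ωB97M-V/def2-TZVP//B3LYP-D3(BJ)/def2-SVP, in electronic energy in the gas phase, raises the barrier, counted from the separated molecules, by 4.1 kcal/mol. Now turn to ωB97X-D/def2-TZVP. Going from B3LYP-D3(BJ)/def2-SVP to ωB97X-D/def2-TZVP//B3LYP-D3(BJ)/def2-SVP, in electronic energy in the gas phase, raises the barrier, counted from the separated molecules, by 6.7 kcal/mol.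

So how high is the barrier itself? On the geometries optimised at B3LYP-D3(BJ)/def2-SVP, the saddle point's and those of the minima on both sides, the barrier in electronic energy above the separated molecules in the gas phase comes to 8.7 kcal/mol at B3LYP-D3(BJ)/def2-SVP, 12.8 kcal/mol at ωB97M-V/def2-TZVP and 15.4 kcal/mol at ωB97X-D/def2-TZVP.

And the reaction energies, taken in the same sequence of levels? The step comes out with a reaction energy of -53.1 kcal/mol at B3LYP-D3(BJ)/def2-SVP in the gas phase, in electronic energy, between the separate, relaxed molecules of the two sides. Next comes a reaction energy of -56.4 kcal/mol at ωB97M-V/def2-TZVP//B3LYP-D3(BJ)/def2-SVP in the gas phase, in electronic energy, between the separate, relaxed molecules of the two sides. Then comes a reaction energy of -54.7 kcal/mol at ωB97X-D/def2-TZVP//B3LYP-D3(BJ)/def2-SVP in the gas phase, in electronic energy, between the separate, relaxed molecules of the two sides.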